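Cyano, methyl and methylthio groups sit on or next to the reacting atoms of `C/[N+:3]([CH2-:2])=[CH:9]/C#N.CS[C:7]#[CH:1]>>CS[C:7]1=[CH:1][C@H:9](C#N)[N:3](C)[CH2:2]1`. As drawn, from left to right, this step is a 1,3-dipolar cycloaddition of an azomethine ylide to an alkyne. In the ylide `[CH2-:2]/[N+:3](C)=[CH:9]\C#N`, C2 and C9 are both bonded to N3, which stands between them. C2 is a methylene end with two hydrogens and the formal negative charge. N3 bears the formal positive charge and a methyl group, and it is doubly bonded to C9. C9 bears one hydrogen and the cyano group, whose carbon stands directly on it. The alkyne `[CH:1]#[C:7]SC` has its triple bond between C1 and C7. C1 is the terminal carbon and bears one hydrogen, while C7 bears the sulfur of the methylthio group, whose methyl group lies one atom further out. The two outer carbons of the ylide are the atoms that meet the alkyne: C9 joins the hydrogen-bearing carbon C1, and C2 joins the sulfur-bearing carbon C7. C9-C1 forms and C2-C7 forms in the same step, and C1-C7 drops to a double bond and N3-C9 to a single bond. The product `CS[C:7]1=[CH:1][C@H:9](C#N)[N:3](C)[CH2:2]1` has a new five-membered ring of four carbons and one nitrogen, and the formal charges of the ylide are gone. The ring double bond carries the methylthio group at C7 and a hydrogen at C1. C9 is now a saturated stereocentre bearing hydrogen and the cyano group, C2 is a ring methylene, and N3 is a neutral ring nitrogen that keeps its methyl group. Gas phase, electronic energies, barriers from the complex of the two partners; the geometries come from B3LYP-D3(BJ)/def2-SVP. Counted from the separated molecules this step's barrier at B3LYP-D3(BJ)/def2-SVP is negative, -1.8 kcal/mol: the two first bind to a complex 6.8 kcal/mol below them, and the saddle point still lies below where they started; so the barriers here count from that complex. The depth of the complex is no sharp number here: in a double-zeta basis close partners borrow each other's basis functions, and that lowers both the complex and the transition state by a few kcal/mol against the separated molecules. +0.9 kcal/mol: by so much this step's barrier moves from B3LYP-D3(BJ)/def2-SVP, 5.0 kcal/mol, to ωB97M-V/def2-TZVP, 5.9 kcal/mol. That move has a median of +1.1 kcal/mol in its class (137 steps computed alike) and runs from 0.0 kcal/mol to +1.7 kcal/mol in eight of ten: this step lies inside that span. In eight of ten or more of these steps the class's median, added to the barrier at B3LYP-D3(BJ)/def2-SVP, gave the barrier at ωB97M-V/def2-TZVP to within 1.1 kcal/mol: on a next step of the class computed alike allow for that much. For this step the sum is 6.1 kcal/mol and the barrier at ωB97M-V/def2-TZVP 5.9 kcal/mol: 0.2 kcal/mol apart, within the allowance; without the median added the miss is 0.9 kcal/mol; this step is itself among the 137 steps counted.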